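Which bonds have to be made and which broken in `O=C[C@]1(F)C[C@H:4]2[CH:1]=[CH:5][C@@H:8]1[C:2](=O)[O:3]2>>O=[C:2]=[O:3].O=C[C@]1(F)C[CH:4]=[CH:1][CH:5]=[CH:8]1`?

As drawn, from left to right, this step is a retro-Diels-Alder loss of carbon dioxide from the bicyclic adduct of a 2-pyrone and an alkene.

Two bonds break, C8-C2 and C4-O3. Every new double bond on the product side lies between atoms already joined in the reactant: C8-C5 rises to a double bond, C1-C4 rises to a double bond and O3-C2 rises to a double bond, while C5-C1 drops to a single bond. The reactant, `O=C[C@]1(F)C[C@H:4]2[CH:1]=[CH:5][C@@H:8]1[C:2](=O)[O:3]2`, is a cyclic ester whose ester group bridges C4 and C8. O3 is the ester's ring oxygen, on C4, and C2 is its carbonyl carbon, on C8. Each of C4 and C8 bears one hydrogen. C4 also carries a methylene carbon, and that methylene leads to the ring carbon on C8, which bears fluorine and a formyl group. On the product side, C2 and O3 end up in carbon dioxide, `O=C=O`, whose other oxygen is the carbonyl oxygen of the ester. The other product, `O=C[C@@]1(F)C=CC=CC1`, is a six-membered carbon ring with two double bonds, and fluorine and the formyl group share one ring carbon.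

One set of geometries, optimised at B3LYP-D3(BJ)/def2-SVP, serves both levels; by reaction energy is meant the difference between the separate, relaxed molecules of the two sides; all energies are electronic energies in the gas phase. At M06-2X/def2-TZVP this step's reaction energy is -5.3 kcal/mol; at ωB97M-V/def2-TZVP it is -4.1 kcal/mol, a shift of +1.2 kcal/mol. In this class, with 384 steps counted, the shift has its median at +1.8 kcal/mol; +1.4 kcal/mol to +2.4 kcal/mol holds eight of ten; this step, one of those counted, lies under that span. As to a further step of the class, the reaction energy at ωB97M-V/def2-TZVP is estimated as the one at M06-2X/def2-TZVP plus 1.8 kcal/mol, allowing 0.6 kcal/mol, that span's farthest reach from its median; the margin tells how well the one level can stand in for the other in this class, not how accurate either is. For this step the rule yields -5.3 kcal/mol plus 1.8 kcal/mol, that is -3.5 kcal/mol, against -4.1 kcal/mol at ωB97M-V/def2-TZVP, 0.6 kcal/mol away, inside the margin; a step beyond the span's end nearer the median can still lie inside the margin, which is the span's longer side.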